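Two reactions are drawn: `c1cc(-c2ccoc2)[n:1][c:5]([N:4]=[N+:7]=[N-:3])c1>>c1cc(-c2ccoc2)[n:1]2[n:3][n:7][n:4][c:5]2c1` for the 3-furyl member and `FC(F)(F)c1cccc(-c2ccc[c:5]([N:4]=[N+:7]=[N-:3])[n:1]2)c1>>FC(F)(F)c1cccc(-c2ccc[c:5]3[n:4][n:7][n:3][n:1]23)c1` for the 3-(trifluoromethyl)phenyl member. Read from left to right, both reactions drawn here are of one class: each is an azide-tetrazole ring closure.

Both reactions share one core: a six-membered pyridine ring with ring nitrogen N1, ring carbon C5 bonded to it, and on C5 an azide chain running N4, N7, N3. N4 is the azide nitrogen bonded to C5, N7 is the central nitrogen with a positive formal charge, and N3 is the terminal nitrogen with a negative one. In each reaction the chain closes onto the ring: as drawn, one bond forms, N1-N3, and none breaks. The C5-N4 bond, drawn single in the azide, gains double-bond character in the new ring. Each product is a fused bicycle: a five-membered tetrazole ring of N1, N3, N7, N4 and C5, four nitrogens and one carbon, shares N1 and C5 with the six-membered ring, and no formal charges are drawn.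

The one group that differs stands on the other ring carbon bonded to N1. In the 3-furyl member it is a furan ring, joined through a carbon one atom removed from its oxygen. In the 3-(trifluoromethyl)phenyl member it is a phenyl ring carrying the trifluoromethyl group meta to the link. The group holds none of the reacting atoms: its carbon is a neighbour of N1, the atom that gains the new bond, and in the product that carbon is next to the ring-fusion nitrogen.

Every barrier below is computed at B3LYP-D3(BJ)/def2-SVP in the gas phase; both kinds of energy rest on the geometries computed at B3LYP-D3(BJ)/def2-SVP, and the harmonic frequencies are computed there too; no lower barrier is named where the two lie within 1.0 kcal/mol; the zero of both barriers is the reactant at its lowest located minimum; the free energies are for 298.15 K, each molecule taken as an ideal gas at 1 atm. In electronic energy the calculation gives 19.6 kcal/mol for the 3-furyl member and 21.1 kcal/mol for the 3-(trifluoromethyl)phenyl member: the 3-furyl member has the lower barrier, by 1.5 kcal/mol. In free energy the barrier is 20.1 kcal/mol for the 3-furyl member and 21.9 kcal/mol for the 3-(trifluoromethyl)phenyl member; the gap is 1.8 kcal/mol, and the lower barrier is the 3-furyl member's. Going from electronic energy to free energy, the barrier of the 3-furyl member moves by +0.5 kcal/mol, that of the 3-(trifluoromethyl)phenyl member by +0.8 kcal/mol; with its sign, as the 3-(trifluoromethyl)phenyl member's barrier less the 3-furyl member's, the gap reads +1.5 kcal/mol and then +1.8 kcal/mol: a move of 0.3 kcal/mol. Over 424 counted pairs, made of 368 reactions of this class, the median size of a barrier's move is 0.3 kcal/mol, that of a gap's move 0.1 kcal/mol; 0.3 kcal/mol or less is the move of eight gaps in ten; among the 82 pairs with a called gap in electronic energy the order is the same in free energy for 79, the other way round for none and too close to call for 3; the count takes in this pair too. If a further pair of this class is in question, the gap in free energy is usually found within 0.3 kcal/mol of the gap in electronic energy; a single barrier is another matter: its median move, 0.3 kcal/mol, is at least twice the gap's, 0.1 kcal/mol; these numbers leave aside how near the harmonic treatment comes to the truth. Here the gap moves by 0.3 kcal/mol, which is within the allowance of 0.3 kcal/mol; and the order stands: the lower barrier is the 3-furyl member's in electronic energy and in free energy.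

How often such an estimate holds was counted on some computed cases of the class; for further cases it may hold less often.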